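How far along its path does the saddle point of this step lie, and where does that place the step among the other steps of its class?

The answer begins at the reactant end of the path, where no bond has started to change and the molecule is `CCCc1ccc(N=[N+]=[N-])nc1`. The step as drawn, with its reacting atoms labelled, is `CCCc1cc[c:5]([N:1]=[N+:8]=[N-:4])[n:2]c1>>CCCc1cc[c:5]2[n:1][n:8][n:4][n:2]2c1`. The step drawn here, read from left to right, is an azide-tetrazole ring closure.

The reactant is a pyridine with two substituents. The ring nitrogen is N2, and its ring neighbour C5 carries the azide group, an open chain of three nitrogens: N1, N8 and N4, in that order. N1 is the atom bonded to C5. N8, the middle atom, has a formal positive charge. N4, at the free end of the chain, has a formal negative charge. N2 bears no substituent and no formal charge as drawn. The other ring neighbour of N2 is a carbon that bears hydrogen, and the other ring neighbour of C5 is also a carbon that bears hydrogen. The propyl group sits on the ring carbon opposite C5, two ring bonds from N2. No carbon substituent sits on a labelled atom or on a ring atom next to one.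

The product is `CCCc1cc[c:5]2[n:1][n:8][n:4][n:2]2c1`, which has no azide group and no formal charges as drawn. It has two fused rings, a six-membered ring and a five-membered ring. The atoms of the new ring are C5, N1, N8, N4 and N2, and the two rings share C5 and N2. The propyl group stays on its carbon.

One bond forms: N2-N4, which joins the free end of the azide chain to the ring nitrogen. No bond breaks as drawn. C5-N1 is drawn as a single bond in the reactant and is a bond of the new ring in the product. N8-N4 links two atoms of the chain in the reactant and two atoms of the new ring in the product. N2 ends up with three ring bonds, to its two old neighbours and to N4.

How far a bond has come means the share that it has made of its change in Wiberg bond order between the path's two ends; energies are electronic, at B3LYP-D3(BJ)/def2-SVP, in the gas phase, counted from the minimum at the reactant end of the path. 20.4 kcal/mol is the barrier, +0.7 kcal/mol the reaction energy. At the saddle point N2-N4 measures 1.98 Å (bond order 0.45). The forming bond has come 36% of its way at the saddle point; the 382 steps of its class computed alike show a median of 36%, eight of ten between 23% and 39%: this step lies inside that span. Up to a reaction energy of +0.9 kcal/mol, their median, these steps make up the half with the lower reaction energies, with saddle points at a median of 25%; the other half at 38%: in this class the bonds have come less far at the saddle points of the steps with the lower reaction energies; this step is of the half with the lower reaction energies. Its class beside two others computed alike, in the order of their median reaction energies; each gives that median and the median of how far the bonds have come at the saddle points: a retro-Diels-Alder loss of dinitrogen from a 3,6-dihydropyridazine to a diene, 274 steps: -31.5 kcal/mol, 38%; a cycloreversion of a primary ozonide to a carbonyl oxide and a carbonyl compound, 32 steps: -10.1 kcal/mol, 54%; this step's class, 382 steps: +0.9 kcal/mol, 36%. Within 13 points of the median of this step's class: there lie eight of ten or more of its steps, and so much a next step of the class has to allow for; less far the lower that next step's reaction energy. With the geometries unchanged, a better level, ωB97M-V/def2-TZVP, gives this step a reaction energy of -5.2 kcal/mol. In electronic energy the step is therefore downhill, not uphill. At ωB97M-V/def2-TZVP the median reaction energy for this step's class would be about -5 kcal/mol in place of +0.9 kcal/mol, so over half of the steps counted for it are downhill, not uphill.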